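Start with what the forecaster had in front of it: the two structures, the bonds that change, the level, the medium and the question asked, and no number of the calculation. You get the same view. Look at the step as drawn: `C[CH:9]=[N+:4]=[N-:7].COC(=O)C1=CC(=O)[CH:3]=[CH:5]C1=O>>COC(=O)C1=CC(=O)[C@@H:3]2[N:7]=[N:4][C@H:9](C)[C@@H:5]2C1=O`.

The step drawn here, read from left to right, is a 1,3-dipolar cycloaddition of a diazo compound to an alkene.

Partner A is `C[CH:9]=[N+:4]=[N-:7]`, which bears N4, N7 and C9, and partner B is `COC(=O)C1=CC(=O)[CH:3]=[CH:5]C1=O`, which bears C3 and C5.

Read partner B with care. It is a ring of six atoms with two ketone carbonyl groups, and C3 and C5 sit between those groups, joined by a double bond. The ester group stands on the other ring double bond. Now partner A: C9 carries a methyl group and is joined to N4, and N4 is joined to the terminal N7. What must change? C9-C5 forms and N7-C3 forms, and a new ring of five atoms closes on C3 and C5. C5-C3 drops to a single bond, and C9-N4 drops to a single bond.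

What would you predict from the drawing alone? Follow the forecaster. The forecaster reasoned that the two carbonyl groups beside C3 and C5 would make that double bond strongly electron-poor. It reasoned that the ester group would add to that electron deficiency. The forecaster pictured electrons flowing from the carbon end of the dipole into the ring. The methyl group on C9 should raise the dipole's filled orbital and make it a better donor. The forecaster expected a low barrier. It expected an early transition state too, with both forming bonds still long. Donation should start at carbon, so C9-C5 should have contracted while N7-C3 should still be long.

Now open the calculation. How many stages does the path have? The path has a single stage. And how high is the climb? For every energy that comes next, note the convention: barriers are counted from the separated molecules; unless something else is named they are given in electronic energy, in the gas phase, at B3LYP-D3(BJ)/def2-TZVP//B3LYP-D3(BJ)/def2-SVP. The calculation gives a barrier of 2.3 kcal/mol in electronic energy above the separated molecules at B3LYP-D3(BJ)/def2-TZVP//B3LYP-D3(BJ)/def2-SVP in the gas phase. The blind forecast of 9.0 kcal/mol for the barrier in electronic energy above the separated molecules at B3LYP-D3(BJ)/def2-TZVP//B3LYP-D3(BJ)/def2-SVP in the gas phase came out 6.7 kcal/mol too high. The step as a whole comes to a -24.4 kcal/mol reaction energy in electronic energy between the separate, relaxed molecules of the two sides at B3LYP-D3(BJ)/def2-TZVP//B3LYP-D3(BJ)/def2-SVP in the gas phase.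

What goes into the climb? Deforming each partner takes energy: the electronic distortion energy of partner A at B3LYP-D3(BJ)/def2-SVP in the gas phase, 18.5 kcal/mol, is larger than that of partner B, 8.6 kcal/mol. Against that cost stands an electronic interaction energy of -27.9 kcal/mol between the two distorted partners at the transition state at B3LYP-D3(BJ)/def2-SVP in the gas phase.

Now turn to the saddle point itself. The optimised structure has a C9-C5 distance of 2.16 Å at the transition state. The forecast of 2.25 Å for C9-C5 came out 0.09 Å too long, which counts as a hit. And the bond to nitrogen? The same structure has an N7-C3 distance of 2.30 Å. The forecast of 2.60 Å for N7-C3 came out 0.30 Å too long. For scale, the path ends with a C9-C5 distance of 1.57 Å at the product end of the path and an N7-C3 distance of 1.52 Å.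

Lengths are one measure, and you have a second one to hand. Charges are IAO charges and bond orders are Wiberg bond orders in the IAO basis, at B3LYP-D3(BJ)/def2-SVP. The saddle point has C9-C5 with a bond order of 0.39 at the transition state and N7-C3 with a bond order of 0.28. Among the bonds already present in the partners, the same structure has C9-N4 with a bond order of 1.24, C5-C3 with a bond order of 1.43 and N4-N7 with a bond order of 2.31. C9-C5 stands at 40% of its change in bond order, and N7-C3 stands at 29% of its change in bond order. On average the two forming bonds stand at 34% of their change in bond order, with a synchronicity of 0.83 at the transition state.

So what kind of transition state do you have here? The blind forecast that the transition state would be early holds: this is an early transition state. With the geometries unchanged, a better level, ωB97M-V/def2-TZVP, gives this step a reaction energy of -35.7 kcal/mol.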